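`N#C/[CH:2]=[CH:6]\[CH:4]=[CH2:7].O=[N+]([O-])[C:1]#[C:9]C(F)(F)F>>N#C[C@H:2]1[CH:6]=[CH:4][CH2:7][C:9](C(F)(F)F)=[C:1]1[N+](=O)[O-]`

`CO/[CH:2]=[CH:6]\[CH:4]=[CH2:7].O=[N+]([O-])[C:1]#[C:9]C(F)(F)F>>CO[C@H:2]1[CH:6]=[CH:4][CH2:7][C:9](C(F)(F)F)=[C:1]1[N+](=O)[O-]`

The two reactions drawn here belong to one class: read from left to right, each is a Diels-Alder reaction with an alkyne as the dienophile.

The single change between the two structures is the group on C2: the cyano member carries a cyano group there, joined through its carbon, and the methoxy member carries a methoxy group, joined through its oxygen. Each diene is an open chain of four carbons, C2, C6, C4 and C7, with double bonds C2-C6 and C4-C7 linked by the single bond C4-C6; C7 is a methylene end. The dienophile is the same molecule in both reactions, an alkyne whose triple bond C9-C1 carries a nitro group on C1 and a trifluoromethyl group on C9. In both members two bonds form, C7-C9 and C2-C1, and the reacting atoms make up a ring of six atoms at the transition state. C4-C6 rises to a double bond. C7-C4 drops to a single bond, and C6-C2 drops to a single bond. C9-C1 is drawn triple in the alkyne and double in the product. The changed group therefore stands directly on an atom that gains a bond, the diene end that joins the nitro-bearing C1. Each product is a six-membered carbon ring, running C2, C6, C4, C7, C9, C1. In it, C2 bears one hydrogen and the changed group, with its configuration drawn, and C7 is a methylene between C4 and C9.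

No lower barrier is named where the two lie within 1.0 kcal/mol; both members' barriers are counted from the separated molecules; both levels use one set of geometries, optimised at B3LYP-D3(BJ)/def2-SVP; all barriers here are electronic energies in the gas phase.

The cyano member comes to a barrier of 15.1 kcal/mol at M06-2X/def2-TZVP, the methoxy member to one of 6.1 kcal/mol: the methoxy member has the lower barrier, by 9.0 kcal/mol.

At ωB97M-V/def2-TZVP one finds a barrier of 15.4 kcal/mol for the cyano member and of 7.1 kcal/mol for the methoxy member; the gap is 8.3 kcal/mol, and the lower barrier is the methoxy member's.

From M06-2X/def2-TZVP to ωB97M-V/def2-TZVP the cyano member's barrier moves by +0.3 kcal/mol and the methoxy member's by +1.0 kcal/mol; the gap between the two, counted as the methoxy member's barrier less the cyano member's, changes from -9.0 kcal/mol to -8.3 kcal/mol, by 0.7 kcal/mol.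

Taking the counted pairs of the class together, 107 pairs of 150 reactions, the same change of level moves a barrier by 0.3 kcal/mol in the median and a pair's gap by 0.2 kcal/mol, sizes without sign; eight of ten gaps move by 0.3 kcal/mol or less; the order that is called at M06-2X/def2-TZVP, in 65 pairs, stands at ωB97M-V/def2-TZVP in 62, is turned round in none and is too close to call in 3; the count takes in this pair too.

If a further pair of this class is in question, the gap at ωB97M-V/def2-TZVP is estimated as the gap at M06-2X/def2-TZVP, plus or minus 0.3 kcal/mol in eight cases of ten; a barrier by itself moves by 0.3 kcal/mol in the median, more than a gap (0.2 kcal/mol) but less than twice as far; these numbers leave aside how near either level comes to the truth.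

Worked on this pair: a move of 0.7 kcal/mol, beyond the allowance of 0.3 kcal/mol; the methoxy member has the lower barrier at M06-2X/def2-TZVP and at ωB97M-V/def2-TZVP alike: the order holds.

How often such an estimate holds was counted on some computed cases of the class; for further cases it may hold less often.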